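Which bonds have to be made and which broken, and between which labelled atoms? You can read them off the reaction as drawn: `C/[CH:8]=[CH:7]/[CH-:3][N+:5]#[C:1]c1cccc(C#N)c1>>C[C@@H:8]1[CH:7]=[CH:3][N:5]=[C:1]1c1cccc(C#N)c1`. As drawn, from left to right, this step is a 1,5-electrocyclisation of a C-vinyl nitrile ylide. One new bond has to be made: C1-C8 forms. Is any bond broken outright? None is; the other changes are changes of bond order.

What are you looking at on the left? It is an open chain that carries two formal charges, a plus on N5 and a minus on C3. N5 has a triple bond to C1 and a single bond to C3. C3 bears one hydrogen and is joined to C7, which bears one hydrogen and has a double bond to C8, drawn trans. C8 carries a methyl group and a hydrogen. C1 carries a benzene ring, and that ring has a cyano group meta to C1.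

And on the right? You see a neutral five-membered ring with one nitrogen in it, closed by the new bond. C7-C8 drops to a single bond, and C3-C7 rises to a double bond. N5 has a double bond to C1 in place of the triple one. C8 is a stereocentre, drawn with a defined configuration, and it bears the methyl group, a hydrogen, C1 and C7.

The comparison is of electronic energies in the gas phase; by reaction energy is meant the difference between the reactant and the product, each at its lowest located minimum; the geometries come from B3LYP-D3(BJ)/def2-SVP and stay the same at both levels. The reaction energy of this step is -40.0 kcal/mol at B3LYP-D3(BJ)/def2-SVP, -48.9 kcal/mol at ωB97M-V/def2-TZVP; the shift is -8.9 kcal/mol. Among the 145 steps counted for this class, the median shift is -8.9 kcal/mol and eight of ten fall between -9.8 kcal/mol and -7.4 kcal/mol; among those counted, this step lies inside that span. With a further step of this class in hand, its reaction energy at B3LYP-D3(BJ)/def2-SVP less 8.9 kcal/mol stands for the one at ωB97M-V/def2-TZVP, allowing 1.5 kcal/mol, that span's farthest reach from its median; the margin is on the shift between the two levels alone, not on how accurate either level is. Worked on this step, -40.0 kcal/mol less 8.9 kcal/mol makes -48.9 kcal/mol: the value at ωB97M-V/def2-TZVP, to the tenth; the rule aside, 8.9 kcal/mol separates the value at B3LYP-D3(BJ)/def2-SVP from the value at ωB97M-V/def2-TZVP.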